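The forecaster could see the structures and the list of bonds that change. It could see no energy, no length and no bond order from the calculation. The step is drawn as `CC(Cl)=[C:4]=[O:6].C[C:3](F)=[C:9]=O>>C/C(Cl)=[C:4]1/[O:6][C:9](=O)[C@:3]1(C)F`. The step drawn here, read from left to right, is a [2+2] cycloaddition of two ketenes to a 4-alkylidene beta-lactone (the diketene type). Partner A is `CC(Cl)=[C:4]=[O:6]`, which bears C4 and O6, and partner B is `C[C:3](F)=[C:9]=O`, which bears C3 and C9.

The drawn product holds a four-membered ring. Its atoms are C3, C4, O6 and C9. Two bonds form, C3-C4 and C9-O6. C3-C9 drops to a single bond. C4-O6 drops to a single bond as well. In partner B, C3 carries a methyl group and a fluorine atom, and C9 is the central carbon of the ketene. In partner A, C4 is the central carbon and O6 is the terminal oxygen, while the carbon next to C4 carries a methyl group and a chlorine atom. That carbon stays doubly bonded to C4, outside the ring. C9 keeps its own oxygen as a carbonyl group, also outside the ring.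

The forecaster reasoned that C3 should be the nucleophilic site of its ketene. It reasoned that the central carbon C4 should be strongly electrophilic. It expected the carbon-carbon bond to be well advanced at the transition state. It expected O6 to be only beginning to swing toward C9, and that the carbon-oxygen distance would stay the longer of the two. The forecaster argued that fluorine on C3 should make the attacking carbon less nucleophilic and should raise the barrier. It expected chlorine in partner A to make C4 slightly more electrophilic, which should partly compensate. The forecaster judged the barrier from these opposing effects. It reasoned that a step releasing so much energy should have a transition state that is not late. It pictured one bond well formed and the other barely started. It concluded that the transition state should be central overall.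

The carbon-carbon contact comes first. The calculation finds a C3-C4 distance of 1.99 Å at the transition state, and the forecast of 2.05 Å for C3-C4 is 0.06 Å longer than the calculated value and counts as a hit. For the carbon-oxygen contact, the optimised structure has a C9-O6 distance of 2.43 Å. The forecast of 2.45 Å for C9-O6 is 0.02 Å longer than the calculated value and counts as a hit. The path continues to a C3-C4 distance of 1.52 Å at the product end of the path and a C9-O6 distance of 1.39 Å.

Bond orders give a second measure of progress. For what comes next, bond orders are Wiberg bond orders in the IAO basis and charges are IAO charges, at B3LYP-D3(BJ)/def2-SVP. The two new bonds stand at C3-C4 with a bond order of 0.39 at the transition state and C9-O6 with a bond order of 0.11. The two bonds drawn double in the ketenes come to C3-C9 with a bond order of 1.27 and C4-O6 with a bond order of 1.62. Measured against the whole change, C3-C4 stands at 40% of its change in bond order, and C9-O6 stands at 11% of its change in bond order. The two forming bonds have made 26% of their change in bond order on average. The blind forecast that the transition state would be central does not hold: the transition state is early. Along the path C9-O6 lags behind C3-C4. Along the path the bonds change in one stage.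

The frontier orbitals allow two pairings of the partners. The gap from the HOMO of partner A to the LUMO of partner B at B3LYP-D3(BJ)/def2-SVP, 4.3 eV, and the gap from the HOMO of partner B to the LUMO of partner A at B3LYP-D3(BJ)/def2-SVP, 4.2 eV, are about the same.

Energies are the remaining question. Unless something else is named, an energy here is an electronic energy at ωB97M-V/def2-TZVP on geometries from B3LYP-D3(BJ)/def2-SVP in the gas phase, and a barrier is counted from the separated molecules. For the step as a whole, the calculation has a reaction energy in electronic energy between the separate, relaxed molecules of the two sides at ωB97M-V/def2-TZVP//B3LYP-D3(BJ)/def2-SVP in the gas phase that comes to -48.5 kcal/mol. The climb divides into the distortion of each partner and the interaction of the distorted pair. The electronic distortion energy of partner A at B3LYP-D3(BJ)/def2-SVP in the gas phase, 16.4 kcal/mol, is larger than that of partner B, 10.4 kcal/mol. The 16.4 kcal/mol of electronic energy to distort partner A, the 10.4 kcal/mol of electronic energy to distort partner B and the electronic interaction energy of -16.9 kcal/mol between them add up to the barrier of 9.9 kcal/mol in electronic energy above the separated molecules at B3LYP-D3(BJ)/def2-SVP in the gas phase. The account closes on a barrier in electronic energy above the separated molecules at ωB97M-V/def2-TZVP//B3LYP-D3(BJ)/def2-SVP in the gas phase that comes to 12.8 kcal/mol. The blind forecast of 30.0 kcal/mol for the barrier in electronic energy above the separated molecules at ωB97M-V/def2-TZVP//B3LYP-D3(BJ)/def2-SVP in the gas phase lies 17.2 kcal/mol over the calculated value.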